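Two bonds have to be made in `CC(C)/[CH:8]=[S+:1]/[O-:7].CC(C)C[C:6]#[CH:4]>>CC(C)C[C:6]1=[CH:4][C@@H:8](C(C)C)[S:1][O:7]1`: C8-C4 and O7-C6. What happens to the bonds already there? C8-S1 drops to a single bond, and C4-C6, a triple bond on the left, stands as a double bond on the right. S1-O7 is drawn as a single bond on both sides, so the drawing alone tells you nothing about it.

Now read the partners. In `CC(C)/[CH:8]=[S+:1]/[O-:7]`, C8 carries an isopropyl group and one hydrogen, and S1 carries O7, with a formal plus charge on S1 and a formal minus charge on O7. In `[CH:4]#[C:6]CC(C)C`, C4 is the alkyne carbon with the hydrogen, and C6 carries an isobutyl group. What do you get? Walk round the product: C6, C4, C8, S1, O7, then back to C6. That is a ring of five atoms, with the isopropyl group on C8 and the isobutyl group on C6.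

As drawn, from left to right, this step is a 1,3-dipolar cycloaddition of a sulfine (a thiocarbonyl oxide) to an alkyne.

The reacting atoms form a ring of five atoms at the saddle point. That saddle point and the minima on both sides were optimised at B3LYP-D3(BJ)/def2-SVP, and every other level you meet today is a single point on those geometries. How high is the barrier? What does each of the other levels give? And how far does each of those numbers lie from the one at the level of the geometries?

The level is B3LYP-D3(BJ)/def2-SVP in the gas phase and the energies are given in electronic energy, unless something else is named; a barrier is counted from the separated molecules. For our step, the calculation finds a barrier of 10.2 kcal/mol in electronic energy above the separated molecules at B3LYP-D3(BJ)/def2-SVP in the gas phase. What comes next? The first single point yields a barrier of 18.0 kcal/mol in electronic energy above the separated molecules at B3LYP-D3(BJ)/def2-TZVP//B3LYP-D3(BJ)/def2-SVP in the gas phase. The second brings a barrier of 15.2 kcal/mol in electronic energy above the separated molecules at ωB97X-D/def2-SVP//B3LYP-D3(BJ)/def2-SVP in the gas phase. And the third? There you read a barrier of 22.8 kcal/mol in electronic energy above the separated molecules at ωB97X-D/def2-TZVP//B3LYP-D3(BJ)/def2-SVP in the gas phase.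

What about the two sides of the step? Here the calculation has a reaction energy in electronic energy between the separate, relaxed molecules of the two sides at B3LYP-D3(BJ)/def2-SVP in the gas phase that comes to -68.0 kcal/mol. The first single point brings a reaction energy in electronic energy between the separate, relaxed molecules of the two sides at B3LYP-D3(BJ)/def2-TZVP//B3LYP-D3(BJ)/def2-SVP in the gas phase that comes to -48.2 kcal/mol. Next stands a reaction energy in electronic energy between the separate, relaxed molecules of the two sides at ωB97X-D/def2-SVP//B3LYP-D3(BJ)/def2-SVP in the gas phase that comes to -72.2 kcal/mol. The third single point brings a reaction energy in electronic energy between the separate, relaxed molecules of the two sides at ωB97X-D/def2-TZVP//B3LYP-D3(BJ)/def2-SVP in the gas phase that comes to -52.7 kcal/mol.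

Now set each barrier beside the one at the level of the geometries. How far apart are they? In electronic energy in the gas phase, the change from B3LYP-D3(BJ)/def2-SVP to B3LYP-D3(BJ)/def2-TZVP//B3LYP-D3(BJ)/def2-SVP raises the barrier, counted from the separated molecules, by 7.8 kcal/mol. Next, in electronic energy in the gas phase, the change from B3LYP-D3(BJ)/def2-SVP to ωB97X-D/def2-SVP//B3LYP-D3(BJ)/def2-SVP raises the barrier, counted from the separated molecules, by 5.0 kcal/mol. Finally, in electronic energy in the gas phase, the change from B3LYP-D3(BJ)/def2-SVP to ωB97X-D/def2-TZVP//B3LYP-D3(BJ)/def2-SVP raises the barrier, counted from the separated molecules, by 12.6 kcal/mol.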